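Exam question: for the step `C/[CH:1]=[CH:9]/[CH:8]=[CH2:2].C1COC([CH:5]=[O:3])O1>>C[C@H:1]1[CH:9]=[CH:8][CH2:2][O:3][C@H:5]1C1OCCO1`, how high is the barrier at the level where its saddle point was located, and what do other levels make of that same saddle point?

Two bonds have to be made, C1-C5 and C2-O3. Nothing is broken outright; the other changes are changes of bond order. C5-O3 drops to a single bond, C1-C9 drops to a single bond and C8-C2 drops to a single bond, while C9-C8 rises to a double bond. C1 carries the methyl group, and C5 carries the five-membered ring with its two oxygen atoms. The step drawn here, read from left to right, is a hetero-Diels-Alder reaction of a diene with a heterodienophile. At the saddle point the reacting atoms form a ring of six atoms, and the shape is endo.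

The saddle point and the minima on both sides were optimised at B3LYP-D3(BJ)/def2-SVP; each other level is a single point on those geometries. Two questions are open. Which way does each other level shift the barrier, and by how much? What height does the barrier then have at each level?

What follows is electronic energy at B3LYP-D3(BJ)/def2-SVP in the gas phase, with each barrier counted from the separated molecules, wherever nothing else is named. With the basis set kept, in electronic energy in the gas phase, the change from B3LYP-D3(BJ)/def2-SVP to PBE0-D3(BJ)/def2-SVP//B3LYP-D3(BJ)/def2-SVP lowers the barrier, counted from the separated molecules, by 1.9 kcal/mol. With the same functional on a second basis set, in electronic energy in the gas phase, the change from B3LYP-D3(BJ)/def2-SVP to PBE0-D3(BJ)/def2-TZVP//B3LYP-D3(BJ)/def2-SVP raises the barrier, counted from the separated molecules, by 2.0 kcal/mol. With a new functional on that second basis set, in electronic energy in the gas phase, the change from B3LYP-D3(BJ)/def2-SVP to ωB97M-V/def2-TZVP//B3LYP-D3(BJ)/def2-SVP raises the barrier, counted from the separated molecules, by 6.0 kcal/mol. With one further functional and a basis set of its own, in electronic energy in the gas phase, the change from B3LYP-D3(BJ)/def2-SVP to ωB97X-D/6-311+G(d,p)//B3LYP-D3(BJ)/def2-SVP raises the barrier, counted from the separated molecules, by 5.9 kcal/mol.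

Now the heights themselves. In the calculation, with the saddle point and the minima on both sides kept as optimised at B3LYP-D3(BJ)/def2-SVP, the barrier in electronic energy above the separated molecules in the gas phase comes to 14.4 kcal/mol at B3LYP-D3(BJ)/def2-SVP, 12.5 kcal/mol at PBE0-D3(BJ)/def2-SVP, 16.4 kcal/mol at PBE0-D3(BJ)/def2-TZVP, 20.4 kcal/mol at ωB97M-V/def2-TZVP and 20.3 kcal/mol at ωB97X-D/6-311+G(d,p).

The other end of the step is the product `C[C@H:1]1[CH:9]=[CH:8][CH2:2][O:3][C@H:5]1C1OCCO1`, with C1-C5 and C2-O3 in place. What energy separates it from the two reactants at each level? The calculation assigns the step a -29.3 kcal/mol reaction energy at B3LYP-D3(BJ)/def2-SVP in the gas phase, in electronic energy, between the separate, relaxed molecules of the two sides. The first single point brings a -37.6 kcal/mol reaction energy at PBE0-D3(BJ)/def2-SVP//B3LYP-D3(BJ)/def2-SVP in the gas phase, in electronic energy, between the separate, relaxed molecules of the two sides. The second brings a -30.8 kcal/mol reaction energy at PBE0-D3(BJ)/def2-TZVP//B3LYP-D3(BJ)/def2-SVP in the gas phase, in electronic energy, between the separate, relaxed molecules of the two sides. Then come a -29.4 kcal/mol reaction energy at ωB97M-V/def2-TZVP//B3LYP-D3(BJ)/def2-SVP in the gas phase, in electronic energy, between the separate, relaxed molecules of the two sides and a -28.7 kcal/mol reaction energy at ωB97X-D/6-311+G(d,p)//B3LYP-D3(BJ)/def2-SVP in the gas phase, in electronic energy, between the separate, relaxed molecules of the two sides.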